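`O=[c:8]1[o:7][n:3][c:6](-[c:2]2ccc(-c3ccco3)o2)[o:5]1`

Start with the ring, five atoms: C8, O7, N3, C6, O5. C8 carries the exocyclic oxygen and sits between O7 and O5. N3 is bonded to O7 and to C6. C6 carries C2, a carbon of a furan ring, and that furan bears a second furan ring at its other carbon next to the ring oxygen. The whole reaction as drawn: `O=[c:8]1[o:7][n:3][c:6](-[c:2]2ccc(-c3ccco3)o2)[o:5]1>>O=[C:8]=[O:7].c1coc(-c2cc[c:2]([N:3]=[C:6]=[O:5])o2)c1`.

As drawn, from left to right, this step is a loss of carbon dioxide from a dioxazolone to an isocyanate (the Lossen type).

Bookkeeping from the drawing: three bonds break and one forms. N3-O7, C8-O5 and C2-C6 break, and C2-N3 forms. C2 moves from C6 to N3. C8 leaves with O7 and the exocyclic oxygen as carbon dioxide. C6 stays behind, bonded to N3 and O5.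

The forecaster reasoned that two weak ring bonds would give way to cumulated double bonds in the two products. It expected a strong driving force from that trade. It thought the furan ring would migrate readily to an electron-poor nitrogen. It expected that shift to keep pace with the cleavage of the nitrogen-oxygen bond. The forecaster argued that stretching this bond would set the height of the barrier. It expected the furan donor to lower that height.

So how high is the saddle point? Energies are given in electronic energy at ωB97M-V/def2-TZVP//B3LYP-D3(BJ)/def2-SVP in the gas phase and a barrier is counted from the reactant at its lowest located minimum, unless something else is named. For this step the calculation arrives at a barrier of 43.4 kcal/mol in electronic energy above the reactant at its lowest located minimum at ωB97M-V/def2-TZVP//B3LYP-D3(BJ)/def2-SVP in the gas phase. The blind forecast of 31.0 kcal/mol for the barrier in electronic energy above the reactant at its lowest located minimum at ωB97M-V/def2-TZVP//B3LYP-D3(BJ)/def2-SVP in the gas phase turned out 12.4 kcal/mol too low.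

Next, the level of theory. Keeping the structures of the saddle point and of the minima on both sides as B3LYP-D3(BJ)/def2-SVP gave them, the barrier in electronic energy above the reactant at its lowest located minimum in the gas phase is 39.2 kcal/mol at B3LYP-D3(BJ)/def2-SVP, 37.6 kcal/mol at B3LYP-D3(BJ)/6-31G(d), 35.3 kcal/mol at B3LYP-D3(BJ)/def2-TZVP and 43.4 kcal/mol at ωB97M-V/def2-TZVP. Read as a shift, with B3LYP-D3(BJ)/def2-SVP as the reference, B3LYP-D3(BJ)/6-31G(d)//B3LYP-D3(BJ)/def2-SVP gives a barrier, counted from the reactant at its lowest located minimum, that is 1.6 kcal/mol lower, in electronic energy in the gas phase. In the same way, with B3LYP-D3(BJ)/def2-SVP as the reference, B3LYP-D3(BJ)/def2-TZVP//B3LYP-D3(BJ)/def2-SVP gives a barrier, counted from the reactant at its lowest located minimum, that is 3.9 kcal/mol lower, in electronic energy in the gas phase.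

Solvent goes last in these notes. For the polar medium, going from the gas phase to a conductor-like polarizable continuum model of acetonitrile at B3LYP-D3(BJ)/def2-SVP, in electronic energy, lowers the barrier, counted from the reactant at its lowest located minimum, by 1.5 kcal/mol. The second model of that solvent says that going from the gas phase to the SMD (solvation model based on density) continuum model of acetonitrile at B3LYP-D3(BJ)/def2-SVP, in electronic energy, lowers the barrier, counted from the reactant at its lowest located minimum, by 1.8 kcal/mol. Then toluene, where going from the gas phase to a conductor-like polarizable continuum model of toluene at B3LYP-D3(BJ)/def2-SVP, in electronic energy, moves the barrier, counted from the reactant at its lowest located minimum, by 0.7 kcal/mol: the two values count as about the same. Also, going from the gas phase to the SMD (solvation model based on density) continuum model of toluene at B3LYP-D3(BJ)/def2-SVP, in electronic energy, moves the barrier, counted from the reactant at its lowest located minimum, by 1.0 kcal/mol: the two values count as about the same.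

Where does the step lead? The path ends with a reaction energy of -42.8 kcal/mol in electronic energy between the minima at the two ends of the path at ωB97M-V/def2-TZVP//B3LYP-D3(BJ)/def2-SVP in the gas phase. The same pair of minima has a reaction energy of -47.2 kcal/mol in electronic energy between the minima at the two ends of the path at B3LYP-D3(BJ)/def2-SVP in the gas phase. The pulled-apart products give a reaction energy of -39.8 kcal/mol in electronic energy between the separate, relaxed molecules of the two sides at ωB97M-V/def2-TZVP//B3LYP-D3(BJ)/def2-SVP in the gas phase. On the overall balance, the blind forecast of -56.0 kcal/mol for the reaction energy in electronic energy between the separate, relaxed molecules of the two sides at ωB97M-V/def2-TZVP//B3LYP-D3(BJ)/def2-SVP in the gas phase turned out 16.2 kcal/mol too low.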